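All the forecaster could see were the drawn structures, the list of bonds that change, the level and the medium; it could see no number of the calculation. The drawing is enough to follow the atoms. Partner A is `C[C:7]1([CH3:8])N[CH:2]1O`, which bears C2, C7, C8 and H8, and partner B is `[CH:3]#[CH:5]`, which bears C3 and C5.

Partner A carries a three-membered ring of C2, C7 and a nitrogen. C2 bears a hydroxyl group, while C7 bears two methyl groups, and one of those methyl carbons is C8, which holds H8. Partner B is just two carbons joined by a triple bond. Two bonds break, C2-C7 in the ring and C8-H8 on the methyl group. Two bonds form, C2-C5 and C3-H8. C7-C8 rises to a double bond, C3-C5 drops from a triple to a double bond, and the reacting atoms form a ring of six atoms at the transition state.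

The forecaster pictured a single six-centre transfer, with the small ring opening as the alkyne takes up both a carbon and a hydrogen. It reasoned that a carbon-carbon bond must break, that partner B has no activating group, and that the methyl hydrogen is unactivated. Opening the small ring was thought to pay back part of that cost. The forecaster expected the costs to outweigh that payback in the barrier. It reasoned that C2-C5 should still be long at the transition state, as a carbon-carbon bond only partly formed in a cyclic array. It thought that the hydrogen transfer should be further along, since hydrogen motion should lead in such processes. The forecaster expected a transition state central between the complex and the product, with the making and breaking of bonds at matching stages.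

Now to the calculation. What follows is electronic energy at ωB97M-V/def2-TZVP on geometries from B3LYP-D3(BJ)/def2-SVP in the gas phase wherever nothing else is named, with each barrier counted from the complex of the two partners.

Start with what it costs to bend the two molecules out of shape. The electronic distortion energy of partner A at B3LYP-D3(BJ)/def2-SVP in the gas phase, 55.3 kcal/mol, is larger than that of partner B, 17.8 kcal/mol. The 55.3 kcal/mol of electronic energy to distort partner A, the 17.8 kcal/mol of electronic energy to distort partner B and the electronic interaction energy of -16.6 kcal/mol between them add up to the barrier of 56.5 kcal/mol in electronic energy above the separated molecules at B3LYP-D3(BJ)/def2-SVP in the gas phase. The calculation arrives at a barrier in electronic energy above the complex of the two partners at ωB97M-V/def2-TZVP//B3LYP-D3(BJ)/def2-SVP in the gas phase that comes to 69.0 kcal/mol; the blind forecast of 41.0 kcal/mol for the barrier in electronic energy above the complex of the two partners at ωB97M-V/def2-TZVP//B3LYP-D3(BJ)/def2-SVP in the gas phase came out 28.0 kcal/mol too low.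

The whole step is paid for in the end by a reaction energy in electronic energy between the minima at the two ends of the path at ωB97M-V/def2-TZVP//B3LYP-D3(BJ)/def2-SVP in the gas phase that comes to -42.3 kcal/mol. Turning to the orbitals of the separate molecules, the calculation places the HOMO of partner A at -6.4 eV at B3LYP-D3(BJ)/def2-SVP and the LUMO of partner B at 1.0 eV at B3LYP-D3(BJ)/def2-SVP. The gap from the HOMO of partner A to the LUMO of partner B at B3LYP-D3(BJ)/def2-SVP, 7.3 eV, is smaller than the gap from the HOMO of partner B to the LUMO of partner A at B3LYP-D3(BJ)/def2-SVP, 9.3 eV.

Next, the geometry, beginning with the hydrogen on its way to C3. The path closes with C3-H8 measuring 1.09 Å at the product end of the path. The saddle point has C3-H8 measuring 1.44 Å at the transition state, and the forecast of 1.45 Å for C3-H8 came out 0.01 Å too long, which counts as a hit.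

The new carbon-carbon bond is the next one to look at. Here the path closes with C2-C5 measuring 1.51 Å at the product end of the path. At the saddle point the same bond shows C2-C5 measuring 2.14 Å at the transition state; the forecast of 2.20 Å for C2-C5 came out 0.06 Å too long, which counts as a hit.

On the breaking side, the path opens with C8-H8 measuring 1.10 Å at the reactant end of the path and C2-C7 measuring 1.48 Å. The optimised saddle point has C8-H8 measuring 1.31 Å at the transition state and C2-C7 measuring 1.90 Å.

Lengths alone leave open how far each bond has changed, so bond orders and charges come in here. Charges are IAO charges and bond orders are Wiberg bond orders in the IAO basis, at B3LYP-D3(BJ)/def2-SVP. The hydrogen in transit carries H8 with a charge of 0.13 e at the reactant end of the path and H8 with a charge of 0.16 e at the transition state. The alkyne carbon receiving it carries C3 with a charge of -0.21 e at the reactant end of the path and C3 with a charge of -0.30 e at the transition state.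

For the two forming bonds, the bond order of C3-H8 at the transition state, 0.38, and that of C2-C5, 0.40, are about the same. For the two breaking bonds, the bond order of C8-H8 at the transition state, 0.54, is larger than that of C2-C7, 0.47. On average the four forming and breaking bonds stand at 44% of their change in bond order at the transition state, with a synchronicity of 0.95 at the transition state. The path runs in one stage, and the blind forecast that the transition state would be central holds: the transition state is central.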